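The bonds to be made and broken are read off `CO[C:7]([CH+]/[CH:9]=[CH:8]/[Cl:1])=[CH2:5]>>CO[C+:7]1C=[CH:9][C@@H:8]([Cl:1])[CH2:5]1`: C5-C8 forms, while C5-C7 and C9-C8 each drop to a single bond. As drawn, from left to right, this step is a 4 pi electrocyclic ring closure of a pentadienyl cation. The reactant is an open chain of five carbons carrying one positive charge: along the chain stand C5, C7, an unlabelled methine carbon, C9 and C8. C5 is a methylene end, doubly bonded to C7. C7 bears a methoxy group through its oxygen and carries no hydrogen. The unlabelled carbon beside it has one hydrogen and the formal positive charge as drawn, and it is singly bonded to both C7 and C9. C9 and C8 each carry one hydrogen and share the other double bond of the chain, and C8 also bears the chlorine Cl1. The unlabelled carbon and the chlorine stand trans across that double bond in the drawn structure. C5 and C8 are the two ends of the chain and the two carbons that become joined; C5 bears two hydrogens, and C8 bears one hydrogen and the chlorine. The product, `CO[C+:7]1C=[CH:9][C@@H:8]([Cl:1])[CH2:5]1`, holds a new five-membered carbon ring, closed by C5-C8. In that ring, C5 is a methylene between C7 and C8, and C8 is a stereocentre bearing hydrogen and Cl1. C7 bears the methoxy group and now the formal positive charge, and the ring's one double bond joins C9 to the formerly cationic carbon. Electronic energies in the gas phase, barriers from the reactant at its lowest located minimum; both levels on geometries from B3LYP-D3(BJ)/def2-SVP. This step's barrier reads 11.3 kcal/mol at B3LYP-D3(BJ)/def2-SVP and 11.1 kcal/mol at B3LYP-D3(BJ)/def2-TZVP, a move by -0.2 kcal/mol. The class's own record, 188 steps computed alike: a median move of 0.0 kcal/mol, eight of ten from -0.8 kcal/mol to +0.4 kcal/mol: this step lies inside that span. A small median move, 0.0 kcal/mol: what counts on a next step of this class computed alike is the allowance, 0.8 kcal/mol around the barrier at B3LYP-D3(BJ)/def2-SVP with the median added: it held in eight of ten or more of these steps. For this step too the sum came within the allowance: 11.3 kcal/mol, 0.2 kcal/mol from its barrier at B3LYP-D3(BJ)/def2-TZVP; without the median added the miss is 0.2 kcal/mol; this step is itself among the 188 steps counted.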